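Trace the reaction `FC(F)(F)[C:1]#[N+:9][S-:7].COC[C:2]#[N:3]>>COC[c:2]1[s:7][n:9][c:1](C(F)(F)F)[n:3]1` along its path from the reactants to the product, and state where the transition state lies and how high the barrier stands.

At the reactant end stand two molecules, and neither contains a ring. One of them, `FC(F)(F)[C:1]#[N+:9][S-:7]`, carries a trifluoromethyl group on C1. Its C1 is joined by a triple bond to N9, which bears a formal positive charge, and N9 is bonded to S7, which bears a formal negative charge. The other, `COC[C:2]#[N:3]`, has C2 joined by a triple bond to N3, and C2 also carries a methoxymethyl group.

The product, `COC[c:2]1[n:3][c:1](C(F)(F)F)[n:9][s:7]1`, holds a five-membered ring. In that ring S7 is bonded to N9 and to C2, C1 stands between N9 and N3, and N3 is bonded to C2. S7, N9 and C1 of the ring come from one molecule, C2 and N3 from the other. The trifluoromethyl group stays on C1 and the methoxymethyl group stays on C2, and S7 and N9 are bonded on both sides of the arrow. Two bonds form, C1-N3 and S7-C2. C1-N9 and N3-C2 are drawn triple in the reactants and lie in the ring of the product. As drawn, from left to right, this step is a 1,3-dipolar cycloaddition of a nitrile sulfide to a nitrile.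

For the numbers on this path, the level is B3LYP-D3(BJ)/def2-SVP in the gas phase and the energies are given in electronic energy, unless something else is named; a barrier is counted from the complex of the two partners. The bond orders are of Wiberg's kind, in the IAO basis. The atoms to watch are C1 and N3 on one side and S7 and C2 on the other, the pairs that carry the two new bonds. In the calculation, 1% into the stretch of the path in which the bonds change, the electronic energy at B3LYP-D3(BJ)/def2-SVP in the gas phase stands at 4.2 kcal/mol above the complex of the two partners; C1-N3 is 2.42 Å long (bond order 0.07), S7-C2 is 2.98 Å long (0.07).

Where does the transition state lie? The transition state comes at 26% of the stretch of the path in which the bonds change. How far have the bond changes come at that point? Judged by how far the bond changes have come at the transition state, 18% on average (under 40% early, over 60% late), the transition state is early; the per cent of the stretch says where it lies on the way, which is another measure. How high does the energy stand at that saddle point? The computed path has a barrier of 7.3 kcal/mol in electronic energy above the complex of the two partners at B3LYP-D3(BJ)/def2-SVP in the gas phase. Beside it stands a barrier of 8.9 kcal/mol in electronic energy above the complex of the two partners at ωB97M-V/def2-TZVP//B3LYP-D3(BJ)/def2-SVP in the gas phase. The path has a single stage.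

How long are C1-N3 and S7-C2 beyond the barrier? On the computed path, 74% into the stretch of the path in which the bonds change, the electronic energy at B3LYP-D3(BJ)/def2-SVP in the gas phase stands at 27.4 kcal/mol below the complex of the two partners; C1-N3 is 1.47 Å long (bond order 1.04), S7-C2 is 2.21 Å long (0.79). The point at 74% of that stretch is not the path's end: its energy stands 27.2 kcal/mol above the minimum at the product end of the path. For the whole step the calculation gives a reaction energy of -54.6 kcal/mol in electronic energy between the minima at the two ends of the path at B3LYP-D3(BJ)/def2-SVP in the gas phase.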